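`c1ccc([C:5]#[N+:7][CH2-:3])cc1.O=C[CH:8]=[CH2:9]>>O=C[C@@H:8]1[C:5](c2ccccc2)=[N:7][CH2:3][CH2:9]1`

`c1ccc([C:5]#[N+:7][CH2-:3])cc1.N#CC[CH:8]=[CH2:9]>>N#CC[C@@H:8]1[C:5](c2ccccc2)=[N:7][CH2:3][CH2:9]1`

The two reactions shown share their class: either one, taken from left to right as drawn, is a 1,3-dipolar cycloaddition of a nitrile ylide to an alkene.

Both the formyl member and the cyanomethyl member start from the same nitrile ylide, whose reacting atoms are C3, N7 and C5. C3 is the methylene end and carries the formal negative charge, N7 carries the formal positive charge, and C5 is triple-bonded to N7. Beside the ylide on the left-hand side of each reaction stands an alkene with a terminal methylene, C9, double-bonded to C8. The right-hand side of each reaction is one molecule with a five-membered ring that holds one nitrogen. Two bonds are new there: C5-C8 forms and C3-C9 forms. C8-C9 drops to a single bond. The triple bond between carbon and nitrogen is now a double bond, and the formal charges are gone. The one group that differs hangs on C8. In the formyl member, the formyl group is attached to C8 by its carbon. In the cyanomethyl member, the cyanomethyl group is attached to C8 by its methylene carbon, and the cyano group stands on that methylene. On the right-hand side the group is still on C8, now a ring atom bonded to C5 and C9, so on both sides it sits directly on an atom whose bonds change.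

A reaction energy is, for both members, the difference between the separate, relaxed molecules of the two sides, left-hand side subtracted from right-hand side; the four reaction energies are computed at B3LYP-D3(BJ)/def2-SVP for the gas phase; the structures of reactants and products were optimised once, at B3LYP-D3(BJ)/def2-SVP, and their harmonic frequencies come from that level too; reaction energies are ranked with their signs, the more negative being the lower, and not ranked at 1.0 kcal/mol or less apart; the conditions behind a free energy are an ideal gas at 1 atm for each molecule, and 298.15 K; two molecules end as one in both reactions: translation and rotation are given up for vibration, a loss of entropy that the free energy counts and the electronic energy does not.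

The formyl member's reaction energy in electronic energy amounts to -69.8 kcal/mol, the cyanomethyl member's to -72.7 kcal/mol: a difference of 2.9 kcal/mol, and the cyanomethyl member lies lower.

In free energy the formyl member shows a reaction energy of -50.3 kcal/mol, the cyanomethyl member one of -52.7 kcal/mol; the two differ by 2.4 kcal/mol, with the cyanomethyl member the lower.

The difference, the cyanomethyl member's reaction energy less the formyl member's, is what a formal exchange would cost or give: the cyanomethyl member's reaction forwards together with the formyl member's backwards.

On going from electronic energy to free energy the reaction energy of the formyl member shifts by +19.5 kcal/mol, the one of the cyanomethyl member by +20.0 kcal/mol; the difference between the two changes by 0.5 kcal/mol, from -2.9 kcal/mol to -2.4 kcal/mol.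

In this class, where 328 pairs of 315 reactions are counted, this change of the kind of energy shifts a reaction energy by 19.5 kcal/mol and the difference within a pair by 0.5 kcal/mol, median sizes; in eight pairs out of ten the difference changes by at most 0.9 kcal/mol; a lower member is named in electronic energy in 225 pairs; in free energy that member stays lower in 198, gives way in none, and the call is too close in 27; this pair is one of the pairs counted for the class.

If a pair is a new one of this class, the difference in electronic energy serves as the estimate in free energy, to within 0.9 kcal/mol eight times out of ten; in 198 of the 225 ranked pairs the lower member stays the same; a difference changes by 0.5 kcal/mol in the median, a reaction energy on its own shifts by 19.5 kcal/mol: at least twice as much; the accuracy of the harmonic treatment is not what these counts test.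

Held against that rule, this pair's difference changes by 0.5 kcal/mol, within the rule's 0.9 kcal/mol; the ranking is the same both times: the cyanomethyl member lies lower in electronic energy and in free energy.

How often such an estimate holds was counted on some computed cases of the class; for further cases it may hold less often.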